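Question: in `COC(=O)Oc1cccc(-[n:5]2[n:2][n:4][c:3](C)[n:6]2)c1>>COC(=O)Oc1cccc([N-:5][N+:6]#[C:3]C)c1.[N:2]#[N:4]`, which bonds change between the labelled atoms, and what barrier does each of two kinds of calculation give for the step?

The reactant `COC(=O)Oc1cccc(-[n:5]2[n:2][n:4][c:3](C)[n:6]2)c1` carries an aryl group on the ring atom N5 and a methyl group on the ring atom C3, while N2, N4 and N6 bear no substituent. The aryl group is a benzene ring with a methyl carbonate group attached through oxygen, and one ring carbon lies between the carbon bearing that oxygen and the carbon bonded to N5.

The step drawn here, read from left to right, is a loss of dinitrogen from a 2,5-disubstituted tetrazole to a nitrile imine.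

The five-membered ring of the reactant holds four nitrogen atoms and one carbon atom. Reading round it from N5, the atoms run N2, N4, C3, N6 and back to N5. C3 thus stands between N4 and N6, and the pair N2 and N4 is tied to the rest of the ring by two bonds alone: N5-N2 and C3-N4. Both of these bonds break in the step. The pair leaves as the second product, `[N:2]#[N:4]`, in which N2-N4 is drawn as a triple bond. The other product, `COC(=O)Oc1cccc([N-:5][N+:6]#[C:3]C)c1`, is an open chain. In it, C3-N6 is drawn as a triple bond and C3 bears the methyl group, N6 carries a formal positive charge, and N5 carries a formal negative charge and bears the aryl group. The reactant is neutral, and each product is neutral overall. The aryl ring and the methyl carbonate group are drawn alike on both sides.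

Both barriers are electronic energies in the gas phase, counted from the reactant at its lowest located minimum, on geometries from B3LYP-D3(BJ)/def2-SVP. At B3LYP-D3(BJ)/def2-SVP this step's barrier is 38.5 kcal/mol, at B3LYP-D3(BJ)/def2-TZVP 35.5 kcal/mol: a move by -3.0 kcal/mol. Its class, 171 steps computed alike, has a median of -3.5 kcal/mol for that change, with eight of ten from -3.8 kcal/mol to -3.1 kcal/mol: this step lies over the upper end of that span. For a next step of this class computed alike: add the class's median to the barrier at B3LYP-D3(BJ)/def2-SVP and allow for 0.4 kcal/mol: in eight of ten or more of these steps the sum lay that near the barrier at B3LYP-D3(BJ)/def2-TZVP. This step's own sum, 35.0 kcal/mol, misses its barrier at B3LYP-D3(BJ)/def2-TZVP by 0.5 kcal/mol: more than the allowance; without the median added the miss is 3.0 kcal/mol; this step is one of the 171 steps counted.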